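`C[c:11]1[n:6][n:2][cH:1][n:5][n:3]1.CC(C)[C:7](C)=[CH2:9]`

A methyl group sits on C11 of `C[c:11]1[n:6][n:2][cH:1][n:5][n:3]1`, and a hydrogen sits on C1. In `CC(C)[C:7](C)=[CH2:9]`, the alkene carbon C7 bears a methyl group and an isopropyl group, and C9 is a methylene end with two hydrogens.

What are these two molecules? The first is a ring of six atoms, four of them nitrogen and two of them carbon, with its nitrogens in two adjacent pairs. The second is an open-chain alkene of six carbons with a terminal double bond.

What does the drawn step join? The whole step is `C[c:11]1[n:6][n:2][cH:1][n:5][n:3]1.CC(C)[C:7](C)=[CH2:9]>>CC(C)[C@@:7]1(C)[C@H:1]2[N:2]=[N:6][C@:11](C)([N:3]=[N:5]2)[CH2:9]1`.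

The step drawn here, read from left to right, is a Diels-Alder reaction of an azine with an alkene.

Which bonds are new on the product side? Two bonds form: C11-C9 joins the methylene end to the methyl-bearing ring carbon, and C1-C7 joins the other alkene carbon to the ring carbon that bears hydrogen.

Which drawn bonds change their order? C9-C7 drops to a single bond. C11-N3, C11-N6, N5-C1 and N2-C1 each drop to a single bond, and N3-N5 and N6-N2 each rise to a double bond.

What is the product? It is a bicyclic compound in which C1 and C11 are linked by three bridges of two atoms each: N2 with N6, N5 with N3, and C7 with C9.

Electronic energies in the gas phase are used throughout; the two levels differ in how the energy is computed, not in the structures: the geometries are those of B3LYP-D3(BJ)/def2-SVP; reaction energies are differences between the separate, relaxed molecules of the two sides.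

This step's reaction energy is -9.2 kcal/mol at B3LYP/def2-SVP and -20.8 kcal/mol at B3LYP-D3(BJ)/def2-SVP; the shift is -11.6 kcal/mol.

Among the 586 steps counted for this class, the median shift is -10.4 kcal/mol and eight of ten fall between -12.3 kcal/mol and -8.6 kcal/mol; this step, one of those counted, lies inside that span.

As to a further step of the class, take 10.4 kcal/mol off its reaction energy at B3LYP/def2-SVP to estimate the one at B3LYP-D3(BJ)/def2-SVP; 1.9 kcal/mol is the margin, as far as that span reaches from the median; it is the shift's spread that the margin measures: how near either level comes to the true value is another matter.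

This step by the rule: -9.2 kcal/mol less 10.4 kcal/mol comes to -19.6 kcal/mol, against -20.8 kcal/mol at B3LYP-D3(BJ)/def2-SVP, 1.2 kcal/mol away, inside the margin.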